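I start with what the forecaster could see: the structures, the bonds that change, the level and the medium. It could see no number of the calculation. So I take the same view and read the reaction as drawn: `C/[N:8]=[CH:9]\N[O:2][C:5](N)=O>>C[N:8]([C:5](N)=O)[CH:9]1N[O:2]1`.

N8 carries a methyl group and a double bond to C9. C9 also holds a nitrogen, and that nitrogen holds O2. O2 is joined to C5, and C5 carries an amino group and a carbonyl oxygen. Now I read off what must change. C5-N8 forms. C9-O2 forms. C5-O2 breaks. C9-N8 drops to a single bond. A ring of three atoms closes in the product: C9, O2 and the nitrogen between them. I commit to that reading.

The forecaster pictured N8 as a reasonable nucleophile and C5 as an electrophile. It thought the motion of N8 toward C5 plausible. The forecaster reasoned that the difficult part would be the rest. It expected O2 to detach from C5 while bonding to C9. The forecaster judged the new three-membered ring a hard thing to build. The forecaster expected the product to lie well above the reactant. The forecaster concluded that the transition state should resemble the product and be late. It expected a short, almost complete C5-N8 bond. It expected C9-O2 to be longer yet clearly forming. In the forecaster's view several bonds moving in one step would make the barrier demanding.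

Now the calculation. How is the path built? The path has a single stage. I need the height next. Energies are given in electronic energy at ωB97M-V/def2-TZVP//B3LYP-D3(BJ)/def2-SVP in the gas phase, unless something else is named, and a barrier is counted from the minimum at the reactant end of the path. The calculation gives a barrier in electronic energy above the minimum at the reactant end of the path at ωB97M-V/def2-TZVP//B3LYP-D3(BJ)/def2-SVP in the gas phase that comes to 77.1 kcal/mol. The blind forecast of 48.0 kcal/mol for the barrier in electronic energy above the minimum at the reactant end of the path at ωB97M-V/def2-TZVP//B3LYP-D3(BJ)/def2-SVP in the gas phase lies 29.1 kcal/mol under the calculated value.

I also want the balance between the two ends. Here I note a reaction energy in electronic energy between the minima at the two ends of the path at ωB97M-V/def2-TZVP//B3LYP-D3(BJ)/def2-SVP in the gas phase that comes to 9.5 kcal/mol.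

I go to the geometry and take one bond at a time. The optimised saddle point has a C5-N8 distance of 2.02 Å at the transition state, against a C5-N8 distance of 1.41 Å at the product end of the path. The blind forecast of 1.60 Å for C5-N8 at the transition state is 0.42 Å shorter than the calculated value.

The oxygen's new partner is my next stop. Here I find a C9-O2 distance of 1.67 Å, against a C9-O2 distance of 1.39 Å at the product end of the path. The blind forecast of 1.95 Å for C9-O2 at the transition state is 0.28 Å longer than the calculated value.

The bond that breaks starts from a C5-O2 distance of 1.38 Å at the reactant end of the path and stands at a C5-O2 distance of 1.72 Å at the transition state. C5-O2 at the transition state, 1.72 Å, is longer than C9-O2, 1.67 Å.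

Lengths done, I turn to the electrons. Bond orders are Wiberg bond orders in the IAO basis and charges are IAO charges, at B3LYP-D3(BJ)/def2-SVP. At the saddle point I read C5-N8 with a bond order of 0.34 at the transition state and C9-O2 with a bond order of 0.53. The remaining pair shows C5-O2 with a bond order of 0.51 and C9-N8 with a bond order of 1.32.

I check the two atoms of the drawn double bond. I set 0.11 e on C9 at the reactant end of the path beside 0.26 e on C9 at the transition state. In the same way I set -0.31 e on N8 at the reactant end of the path beside -0.44 e on N8 at the transition state.

How far has each changing bond come? C5-N8 has made 32% of its change in bond order, and C9-O2 has made 56% of its change in bond order. For the bond that breaks, C5-O2 has made 48% of its change in bond order. On average the three forming and breaking bonds stand at 45% of their change in bond order. The blind forecast that the transition state would be late does not hold: the saddle point is central.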